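At the reactant end of the path stands `C1CCC([C:9]([S:4][CH2:6][CH:1]=[CH2:7])=[CH2:3])C1`, with every bond still as drawn. Sulfur S4 links a vinyl unit and an allyl unit. On one side it is bonded to C9, which carries the cyclopentyl ring and a double bond to the methylene carbon C3. On the other side it is bonded to the allylic methylene C6, which is joined to C1, and C1 is doubly bonded to the terminal carbon C7. The product is `C1CCC([C:9](=[S:4])[CH2:3][CH2:7][CH:1]=[CH2:6])C1`. Comparing the two structures gives the list of changes. C3-C7 forms as a new carbon-carbon bond between the two termini. S4-C6 breaks. C9-S4 rises to a double bond, and C6-C1 rises to a double bond as well. C3-C9 drops to a single bond, and so does C1-C7. The six reacting atoms C3, C9, S4, C6, C1 and C7 make up a ring of six atoms at the transition state, and the optimised structure has it as a boat. The cyclopentyl ring takes no part in any of these changes.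

Three questions are open. How do the lengths of C3-C7 and S4-C6 stand at chosen points between the two ends? Where on the path does the transition state lie? How high is the barrier?

Two conventions come before the numbers. For the bonding, the charges are IAO charges and the bond orders are of Wiberg's kind, in the IAO basis. For the energies, unless something else is named, an energy here is an electronic energy at B3LYP-D3(BJ)/def2-SVP in the gas phase, and a barrier is counted from the minimum at the reactant end of the path.

The thing to look at on the reactant side of the summit is the pair of distances across the ring, one between the two terminal carbons and one between sulfur and its allylic carbon. In the calculation, 25% into the stretch of the path in which the bonds change, the electronic energy at B3LYP-D3(BJ)/def2-SVP in the gas phase stands at 15.8 kcal/mol above the minimum at the reactant end of the path; C3-C7 is 2.56 Å long (bond order 0.10), S4-C6 is 2.17 Å long (0.74).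

Next comes the position of the summit itself. On the computed path, the transition state lies at 51% of the stretch of the path in which the bonds change. As for the character of that structure, judged by how far the bond changes have come, the transition state is central. How do the two bonds compare there? The bond orders show that at the transition state, C3-C7 is less advanced than S4-C6. Regarding the course of the changes as a whole, along the path the bonds change in one stage.

The height of the summit is the next quantity. The path's own level yields a barrier in electronic energy above the minimum at the reactant end of the path at B3LYP-D3(BJ)/def2-SVP in the gas phase that comes to 22.8 kcal/mol. A single-point evaluation on the same geometries gives a barrier in electronic energy above the minimum at the reactant end of the path at ωB97M-V/def2-TZVP//B3LYP-D3(BJ)/def2-SVP in the gas phase that comes to 31.2 kcal/mol.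

What remains is the product side, where the same two distances are the ones to inspect, now with the carbon-carbon contact and the sulfur-carbon separation in exchanged roles. Close to the end, 99% into the stretch of the path in which the bonds change, the electronic energy at B3LYP-D3(BJ)/def2-SVP in the gas phase stands at 4.7 kcal/mol above the minimum at the reactant end of the path; C3-C7 is 1.60 Å long (bond order 0.92), S4-C6 is 2.89 Å long (0.04).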